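We write the step on the board, `CC(=O)[C:7](C)=[N+:5]=[N-:9].C1CC1[N:8]=[CH2:2]>>CC(=O)[C@:7]1(C)[N:5]=[N:9][N:8](C2CC2)[CH2:2]1`, and take its bonds one at a time. C7-C2 and N9-N8 are the two new bonds. C7-N5 drops to a single bond, and C2-N8 drops to a single bond too. C7 carries a methyl group and a carbonyl group, C2 is a methylene end, N8 carries the cyclopropyl group, and N9 is the terminal nitrogen of the diazo group. The product holds a ring of five atoms: C7, N5, N9, N8 and C2. As drawn, from left to right, this step is a 1,3-dipolar cycloaddition of a diazo compound to an imine.

We need structures before we can talk about energies. The saddle point and the minima on both sides are optimised at B3LYP-D3(BJ)/def2-SVP in the gas phase. At the saddle point the reacting atoms form a ring of five atoms, and the non-reacting carbonyl group on C7 is s-trans. Every other level on our board is a single point on those structures.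

So two questions stand open. How high is the barrier, and how much energy separates the two sides of the step? And how far do those two numbers differ from level to level?

Energies are given in electronic energy at B3LYP-D3(BJ)/def2-SVP in the gas phase and a barrier is counted from the separated molecules, unless something else is named. For the climb, the calculation arrives at an 18.2 kcal/mol barrier above the separated molecules, in electronic energy at B3LYP-D3(BJ)/def2-SVP in the gas phase. Across the whole step we have a reaction energy of -19.9 kcal/mol between the separate, relaxed molecules of the two sides, in electronic energy at B3LYP-D3(BJ)/def2-SVP in the gas phase.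

Let us hold the functional and change the basis set. What do we read for the climb now? We find a 16.6 kcal/mol barrier above the separated molecules, in electronic energy at B3LYP-D3(BJ)/6-31G(d)//B3LYP-D3(BJ)/def2-SVP in the gas phase. The two sides of the step stand at a reaction energy of -20.2 kcal/mol between the separate, relaxed molecules of the two sides, in electronic energy at B3LYP-D3(BJ)/6-31G(d)//B3LYP-D3(BJ)/def2-SVP in the gas phase. Set against B3LYP-D3(BJ)/def2-SVP, B3LYP-D3(BJ)/6-31G(d)//B3LYP-D3(BJ)/def2-SVP lowers the barrier, counted from the separated molecules, by 1.6 kcal/mol; both barriers are in electronic energy in the gas phase.

Now we go back to the basis set of the geometry and change the functional. What does the climb come to here? Our next entry is a 16.9 kcal/mol barrier above the separated molecules, in electronic energy at PBE0-D3(BJ)/def2-SVP//B3LYP-D3(BJ)/def2-SVP in the gas phase. Beside it we write a reaction energy of -28.8 kcal/mol between the separate, relaxed molecules of the two sides, in electronic energy at PBE0-D3(BJ)/def2-SVP//B3LYP-D3(BJ)/def2-SVP in the gas phase. set against B3LYP-D3(BJ)/def2-SVP, PBE0-D3(BJ)/def2-SVP//B3LYP-D3(BJ)/def2-SVP lowers the barrier, counted from the separated molecules, by 1.3 kcal/mol; both barriers are in electronic energy in the gas phase.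

Two levels remain, and each of them differs from the geometry's own level in both functional and basis set. We take them one after the other. The first entry for the climb is a 20.2 kcal/mol barrier above the separated molecules, in electronic energy at M06-2X/6-311+G(d,p)//B3LYP-D3(BJ)/def2-SVP in the gas phase. For the two sides of the step we note a reaction energy of -22.3 kcal/mol between the separate, relaxed molecules of the two sides, in electronic energy at M06-2X/6-311+G(d,p)//B3LYP-D3(BJ)/def2-SVP in the gas phase. Set against B3LYP-D3(BJ)/def2-SVP, M06-2X/6-311+G(d,p)//B3LYP-D3(BJ)/def2-SVP raises the barrier, counted from the separated molecules, by 2.0 kcal/mol; both barriers are in electronic energy in the gas phase.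

One level is left on the board. Here the calculation comes to a 22.5 kcal/mol barrier above the separated molecules, in electronic energy at ωB97X-D/def2-TZVP//B3LYP-D3(BJ)/def2-SVP in the gas phase. The step as a whole stands at a reaction energy of -22.1 kcal/mol between the separate, relaxed molecules of the two sides, in electronic energy at ωB97X-D/def2-TZVP//B3LYP-D3(BJ)/def2-SVP in the gas phase. Set against B3LYP-D3(BJ)/def2-SVP, ωB97X-D/def2-TZVP//B3LYP-D3(BJ)/def2-SVP raises the barrier, counted from the separated molecules, by 4.3 kcal/mol; both barriers are in electronic energy in the gas phase.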